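`C[SiH:9](C)[CH2:1][C:5](c1ncco1)=[O:3]`

Start with what the drawing offers. Si9 carries two methyl groups and a hydrogen, and its fourth bond goes to the methylene carbon C1. Next to C1 stands the carbonyl carbon C5, which holds O3 and an oxazole ring, attached through the ring carbon between nitrogen and oxygen. The oxazole is a five-membered ring.

As drawn, the step is `C[SiH:9](C)[CH2:1][C:5](c1ncco1)=[O:3]>>C[SiH:9](C)[O:3][C:5](c1ncco1)=[CH2:1]`. The step drawn here, read from left to right, is a 1,3-shift of a silyl group from carbon to oxygen. Si9-O3 forms and Si9-C1 breaks. On the way, C1-C5 rises to a double bond and C5-O3 drops to a single bond.

The forecaster reasoned that silicon could expand its coordination. It expected O3 to begin bonding to Si9 while Si9-C1 was still largely intact, with Si9-O3 changing before Si9-C1. The forecaster argued that a strong silicon-oxygen bond would replace a weaker silicon-carbon bond, and that the product would lie below the reactant. It judged that the transition state would be central. The forecaster expected a single stage with one transition state. It reasoned that badly distorted angles at silicon would cost energy, and that the flexible coordination of silicon would keep that cost in check. The forecaster also guessed a figure for the barrier.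

Now to the calculation. Barriers are counted from the minimum at the reactant end of the path; unless something else is named they are given in electronic energy, in the gas phase, at B3LYP-D3(BJ)/def2-SVP. Bond orders are Wiberg bond orders in the IAO basis and charges are IAO charges.

Following Si9 with its two partners O3 and C1, at 4% of the stretch of the path in which the bonds change the electronic energy at B3LYP-D3(BJ)/def2-SVP in the gas phase is 16.5 kcal/mol above the minimum at the reactant end of the path, with Si9-O3 at 2.44 Å (bond order 0.09), Si9-C1 at 1.95 Å (0.80).

Where does the transition state lie? The transition state lies at 55% of the stretch of the path in which the bonds change. The blind forecast that the transition state would be central holds: judged by how far the bond changes have come at the transition state, 54% on average (under 40% early, over 60% late), the transition state is central; the per cent of the stretch says where it lies on the way, which is another measure.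

Do Si9-O3 and Si9-C1 change together or one after the other? Si9-O3 is half changed at 52% of the stretch of the path in which the bonds change, and Si9-C1 is half changed at 52% of that stretch. Si9-C1 and Si9-O3 are about equally far along at the transition state. Turning to the sequence, the blind forecast that Si9-O3 would change before Si9-C1 along the path stays open: the calculation does not settle it. The forecast that the path would run in one stage holds: along the path the bonds change in one stage.

How high does the path go? The calculation gives a barrier of 32.8 kcal/mol in electronic energy above the minimum at the reactant end of the path at ωB97M-V/def2-TZVP//B3LYP-D3(BJ)/def2-SVP in the gas phase. Right beside it stands a barrier of 35.9 kcal/mol in electronic energy above the minimum at the reactant end of the path at B3LYP-D3(BJ)/def2-SVP in the gas phase. The blind forecast of 31.0 kcal/mol for the barrier in electronic energy above the minimum at the reactant end of the path at B3LYP-D3(BJ)/def2-SVP in the gas phase was 4.9 kcal/mol too low.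

Then, with the eye on Si9-O3 and Si9-C1, at 76% of the stretch of the path in which the bonds change the electronic energy at B3LYP-D3(BJ)/def2-SVP in the gas phase is 29.8 kcal/mol above the minimum at the reactant end of the path, with Si9-O3 at 1.86 Å (bond order 0.58), Si9-C1 at 2.50 Å (0.14). The point at 76% of that stretch is not the path's end: its energy stands 36.9 kcal/mol above the minimum at the product end of the path. The whole step comes out with a -7.1 kcal/mol reaction energy in electronic energy between the minima at the two ends of the path at B3LYP-D3(BJ)/def2-SVP in the gas phase.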